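`c1ccc([C:6]#[N+:5][CH2-:8])cc1.Fc1c(F)c(F)c([C:3]#[CH:9])c(F)c1F>>Fc1c(F)c(F)c([C:3]2=[CH:9][CH2:8][N:5]=[C:6]2c2ccccc2)c(F)c1F`

`c1ccc([C:6]#[N+:5][CH2-:8])cc1.c1cc([C:3]#[CH:9])ccn1>>c1ccc([C:6]2=[N:5][CH2:8][CH:9]=[C:3]2c2ccncc2)cc1`

The two reactions shown share their class: either one, taken from left to right as drawn, is a 1,3-dipolar cycloaddition of a nitrile ylide to an alkyne.

Same in both, the pentafluorophenyl member and the 4-pyridyl member: the left-hand side holds the nitrile ylide `[CH2-:8][N+:5]#[C:6]c1ccccc1`, with a phenyl group on C6, N5 in the middle carrying a formal plus, and the methylene end C8 carrying a formal minus. Its partner on that side is a terminal alkyne, C3 triple-bonded to C9, with a hydrogen on C9. The right-hand side is one neutral molecule, built on a five-membered ring with one nitrogen in it. Going round that ring, the atoms read C3, C9, C8, N5, C6.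

The bond changes are the same for both members. C6-C3 forms and C8-C9 forms, and these two new bonds close the ring. No link between two atoms is gone. C3-C9 is triple on the left and double on the right, and the carbon-nitrogen triple bond of the ylide is a ring double bond on the right. The formal charges are gone as well.

The changed group is the ring on C3. In the pentafluorophenyl member it is a benzene ring with five fluorines. In the 4-pyridyl member it is a pyridine ring, joined through the carbon across from its nitrogen. Either group sits directly on C3, an atom whose bonds change: on the left an alkyne carbon, on the right a ring carbon between C9 and C6.

One definition serves both members: right-hand side less left-hand side, taken between the separate, relaxed molecules of the two sides; reaction energies are ranked with their signs, the more negative being the lower, and not ranked at 1.0 kcal/mol or less apart; neither the level nor the medium changes: each number is a reaction energy at B3LYP-D3(BJ)/def2-SVP in the gas phase; neither kind of energy has structures of its own: structures and harmonic frequencies are those of B3LYP-D3(BJ)/def2-SVP; in the zero-point-corrected energy each molecule's electronic energy is raised by the zero-point energy of its harmonic vibrations.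

The reaction energies in electronic energy are -93.1 kcal/mol (the pentafluorophenyl member) and -91.6 kcal/mol (the 4-pyridyl member); the two differ by 1.5 kcal/mol, with the pentafluorophenyl member the lower.

In the zero-point-corrected energy, -87.8 kcal/mol is computed as the reaction energy of the pentafluorophenyl member, -86.2 kcal/mol as that of the 4-pyridyl member; the two differ by 1.6 kcal/mol, with the pentafluorophenyl member the lower.

The difference, the 4-pyridyl member's reaction energy less the pentafluorophenyl member's, is itself a reaction energy: that of a formal exchange, the 4-pyridyl member's reaction run forwards and the pentafluorophenyl member's run backwards.

On going from electronic energy to the zero-point-corrected energy the reaction energy of the pentafluorophenyl member shifts by +5.3 kcal/mol, the one of the 4-pyridyl member by +5.4 kcal/mol; the difference between the two changes by 0.1 kcal/mol, from +1.5 kcal/mol to +1.6 kcal/mol.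

In this class, where 175 pairs of 187 reactions are counted, a pair's difference changes by a median of 0.1 kcal/mol, against 5.7 kcal/mol for a reaction energy alone, both as sizes; in eight pairs out of ten the change is 0.7 kcal/mol or less; for the 99 pairs that can be ranked in electronic energy, the ranking in the zero-point-corrected energy is the same in 93, reversed in none and too close to call in 6; this pair is part of that count.

For one more pair from the class, the difference in the zero-point-corrected energy can be put equal to the one in electronic energy, a rule that is off by 0.7 kcal/mol or less eight times out of ten; of the 99 ranked pairs the ranking survives in 93; the 0.1 kcal/mol of a difference compares with 5.7 kcal/mol for a reaction energy on its own: at least double; what is measured is the change of the kind of energy, not the error of the harmonic treatment.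

The rule, applied to this pair, misses by 0.1 kcal/mol, within the 0.7 kcal/mol allowed; the pentafluorophenyl member stays the lower member, in electronic energy and in the zero-point-corrected energy.

How often such an estimate holds was counted on some computed cases of the class; for further cases it may hold less often.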